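Question: for the step `C/[N:5]=[C:6](\c1ccc(Cl)cc1)[N:1]=[N+:4]=[N-:7]>>C[n:5]1[c:6](-c2ccc(Cl)cc2)[n:1][n:4][n:7]1`, which bonds are new on the product side, which are gone, and what correction and margin go with the figure for such a step? As drawn, from left to right, this step is an azide-tetrazole ring closure.

In the reactant `C/[N:5]=[C:6](/[N:1]=[N+:4]=[N-:7])c1ccc(Cl)cc1` a methyl group sits on N5, and C6, the carbon next to it, carries a para-chlorophenyl group beside the azide chain. N5 and C6 are joined by a double bond, with the methyl group and the azide on opposite sides of it. The azide is a chain of three nitrogens, N1, N4 and N7, bound to C6 through N1; N4 bears a formal positive charge and the end atom N7 a formal negative one. The product `C[n:5]1[n:7][n:4][n:1][c:6]1-c1ccc(Cl)cc1` is an isomer of the reactant and has one ring of five atoms, four of them nitrogen and one carbon. The new bond is N5-N7, which forms between the nitrogen bearing the methyl group and the end of the azide chain. As drawn, no link between two atoms is lost. With the ring written in alternating single and double bonds, N5-C6 and N1-N4 drop to single bonds and C6-N1 rises to a double bond. The formal charges on N4 and N7 are gone on the product side.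

A single level serves throughout, B3LYP-D3(BJ)/def2-SVP in the gas phase, for geometries and harmonic frequencies too; each reaction energy is the difference between the reactant and the product, each at its lowest located minimum: what the product side has, less what the reactant side has; throughout this class one molecule becomes another. In electronic energy the reaction energy is -17.9 kcal/mol, with zero-point energy -16.2 kcal/mol: this step's correction comes to +1.7 kcal/mol. The correction is a change in zero-point energy, the energy that every vibration keeps even at absolute zero: no molecule is gained or lost here, so the correction reflects stiffer or softer vibrations, not more or fewer of them. Class aside, over 14,077 computed steps in which one molecule becomes another, none larger than 26 non-hydrogen atoms, the median of the corrections is 0.0 kcal/mol and four in five fall between -0.9 kcal/mol and +1.8 kcal/mol; so a step of no known class is estimated by its electronic reaction energy unchanged, with 1.8 kcal/mol as the margin. Among 401 counted steps of this class the median correction is +1.0 kcal/mol; +0.9 kcal/mol to +1.7 kcal/mol holds four in five; this step lies at the upper end of that range. On a further step of the class the estimate of the reaction energy with zero-point energy is its electronic reaction energy plus 1.0 kcal/mol, give or take 0.7 kcal/mol (how far that range reaches from its median); it is the correction's spread that the margin measures: how accurate the reaction energy is at this level is another matter. This step by the coarser rule: -17.9 kcal/mol unchanged, against -16.2 kcal/mol from the calculation, a gap of 1.7 kcal/mol, inside that rule's margin of 1.8 kcal/mol. Worked with the class's median, -17.9 kcal/mol plus 1.0 kcal/mol comes to -16.9 kcal/mol, 0.7 kcal/mol from the computed -16.2 kcal/mol, inside the class's margin of 0.7 kcal/mol; of the two the class's rule lands nearer.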